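You ask: when people speak of "the barrier" of this step, which number do they mean?

Let us start from the drawing, `C[SiH2:1][CH2:7]/[CH:4]=[CH:5]/c1ccc(F)cc1>>C[SiH2:1][C@H:5](c1ccc(F)cc1)[CH:4]=[CH2:7]`. On the left, Si1 carries a methyl group and two hydrogens and is bonded to the methylene carbon C7. C7 stands next to C4, and C4 is double-bonded to C5, which bears a benzene ring with a fluorine atom opposite the point of attachment. On the right, Si1 keeps its methyl group and its two hydrogens but sits on C5, beside the ring, and C5 is now a stereocentre. C7 has become a methylene end. Reading across, Si1-C5 forms and Si1-C7 breaks. C7-C4 rises to a double bond and C4-C5 drops to a single bond. As drawn, from left to right, this step is a 1,3-silyl shift of an allylsilane.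

The saddle point between these two structures is one geometry, yet several numbers can be attached to it. Three questions are open. How high does it stand? From where is the height counted? What do other levels make of the same geometries?

Now for the convention: energies are given in electronic energy at ωB97M-V/def2-TZVP//B3LYP-D3(BJ)/def2-SVP in the gas phase, unless something else is named, and a barrier is counted from the reactant at its lowest located minimum. On that footing, the calculation finds a barrier of 47.1 kcal/mol in electronic energy above the reactant at its lowest located minimum at ωB97M-V/def2-TZVP//B3LYP-D3(BJ)/def2-SVP in the gas phase.

Next, the starting point. The path itself starts from a minimum of its own, at its reactant end. That starting point carries a barrier of 46.5 kcal/mol in electronic energy above the minimum at the reactant end of the path at ωB97M-V/def2-TZVP//B3LYP-D3(BJ)/def2-SVP in the gas phase.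

Then the level of theory. Keep the geometries and change the method used for the energy. On the geometries optimised at B3LYP-D3(BJ)/def2-SVP, the saddle point's and those of the minima on both sides, the barrier in electronic energy above the reactant at its lowest located minimum in the gas phase comes to 47.9 kcal/mol at B3LYP-D3(BJ)/def2-SVP, 50.1 kcal/mol at B3LYP/6-31G(d), 48.0 kcal/mol at ωB97X-D/def2-TZVP and 47.1 kcal/mol at ωB97M-V/def2-TZVP.

Take the level of the geometries as the reference for two comparisons. Going from B3LYP-D3(BJ)/def2-SVP to B3LYP/6-31G(d)//B3LYP-D3(BJ)/def2-SVP, in electronic energy in the gas phase, raises the barrier, counted from the reactant at its lowest located minimum, by 2.2 kcal/mol. As a second comparison, going from B3LYP-D3(BJ)/def2-SVP to ωB97X-D/def2-TZVP//B3LYP-D3(BJ)/def2-SVP, in electronic energy in the gas phase, moves the barrier, counted from the reactant at its lowest located minimum, by 0.1 kcal/mol, which counts as about the same.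

Last comes the product end. The step carries a reaction energy of 5.8 kcal/mol in electronic energy between the minima at the two ends of the path at B3LYP-D3(BJ)/def2-SVP in the gas phase. It also carries a reaction energy of 4.2 kcal/mol in electronic energy between the minima at the two ends of the path at ωB97M-V/def2-TZVP//B3LYP-D3(BJ)/def2-SVP in the gas phase.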